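`CN(C)C(=O)[C:3]1=[CH:6][C@@H:4](C)[S:5](=O)(=O)[CH2:2]1`

Two bonds have to break, C4-S5 and C2-S5, and both end at the same sulfur atom. Among the carbons, C6-C3 drops to a single bond, while C4-C6 and C3-C2 each rise to a double bond. No pair of atoms that stands apart in the reactant becomes bonded. Written out with its labels, the reaction is `CN(C)C(=O)[C:3]1=[CH:6][C@@H:4](C)[S:5](=O)(=O)[CH2:2]1>>CN(C)C(=O)[C:3](/[CH:6]=[CH:4]/C)=[CH2:2].O=[S:5]=O`.

The reactant, `CN(C)C(=O)[C:3]1=[CH:6][C@@H:4](C)[S:5](=O)(=O)[CH2:2]1`, is a five-membered ring of four carbons and one sulfur, running C3, C6, C4, S5, C2 and back to C3. S5 carries two oxygen atoms, each drawn with a double bond, and both stay on it. C2 is a plain methylene group between S5 and C3. C3 is the ring carbon that bears the substituent, a dimethylamide group attached through its carbonyl carbon. Its partner in the drawn ring double bond, C6, carries one hydrogen and no other group. C4 stands between C6 and S5, carries a methyl group and one hydrogen, and is the one stereogenic centre of the reactant.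

Two products leave the ring opening. One is sulfur dioxide, `O=[S:5]=O`, made of S5 and its two oxygens. The other is the open chain `CN(C)C(=O)[C:3](/[CH:6]=[CH:4]/C)=[CH2:2]`. In that chain C2 ends as a terminal methylene group. C3 still bears the dimethylamide group and is joined to C6. C6 and C4 each carry one hydrogen, and C4 keeps its methyl group at the end of the chain. The double bond between C6 and C4 is drawn trans, with C3 and the methyl group on opposite sides, and the stereogenic centre at C4 is gone: a stereogenic double bond stands in its place.

As drawn, this reaction is a cheletropic loss of sulfur dioxide from a 3-sulfolene to a diene; a card of that class is counted over 36 such reactions that we have computed ourselves, each with a path that joins its two ends; all of them are computed here along the path that forms the new stereogenic double bond in the (E) form, start from a 3-sulfolene with groups at position 2 or 5 and at position 3 or 4, and vary in the group on a double-bond carbon of 3-sulfolene, with a fixed methyl group on the saturated ring carbon on the far side of the double bond. Energies are electronic energies at ωB97M-V/def2-TZVP//B3LYP-D3(BJ)/def2-SVP in the gas phase; a barrier counts from the minimum at the reactant end of the path. Eight of ten barriers of the card lie between 31.3 kcal/mol and 33.3 kcal/mol; the median is 32.4 kcal/mol. With each member left out in turn, the median of the others misses its barrier by 0.7 kcal/mol on the mean and comes within two kcal/mol for 97% of them. For this reaction the estimate, the median of the other members, is 32.5 kcal/mol. Calculated, the barrier is 32.4 kcal/mol. That lies inside the span of the card's middle eight tenths. At 0.1 kcal/mol too high, the estimate's miss is smaller than the card's mean error of 0.7 kcal/mol. At the saddle point, for C4-S5 eight of ten of the card's reactions have 2.42 Å to 2.48 Å, the card estimates 2.46 Å, and the calculation gives 2.44 Å; for C2-S5 eight of ten of the card's reactions have 2.10 Å to 2.20 Å, the card estimates 2.14 Å, and the calculation gives 2.20 Å. As judged by how far its bonds have changed, the saddle point is central.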